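`O=C(c1cc[c:4]2c(c1)[c:2]([C:5](=[O:9])[O-:6])[n:3][o:1]2)C(F)(F)F`

Start with the two bonds that have to break, C5-C2 and N3-O1, and keep your eye on them as you read the reaction: `O=C(c1cc[c:4]2c(c1)[c:2]([C:5](=[O:9])[O-:6])[n:3][o:1]2)C(F)(F)F>>[O:9]=[C:5]=[O:6].O=C(c1cc[c:4]([O-:1])c([C:2]#[N:3])c1)C(F)(F)F`. What do you see on the left? The anion has a five-membered ring fused to a benzene ring, and that five-membered ring contains the nitrogen and oxygen atoms N3 and O1. C2 belongs to the same ring and carries the carboxylate group, whose carbon is C5 and whose oxygens are O6 and O9. The negative charge is drawn on O6. What do you see on the right? C5 has left with O6 and O9 as carbon dioxide, C2 and N3 make up a cyano group, and the negative charge is drawn on O1, which stays on C4. The trifluoromethyl ketone on the benzene ring comes through unchanged. The step drawn here, read from left to right, is a Kemp decarboxylation, in which a 1,2-benzisoxazole-3-carboxylate loses carbon dioxide as the N-O bond breaks, drawn as one step.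

So how high is the saddle point between these two ends? And what number do you quote as the barrier, once you move from one kind of energy to the next? Let us fix our ground: what follows is electronic energy at ωB97M-V/def2-TZVP on geometries from B3LYP-D3(BJ)/ma-def2-SVP (with p functions on hydrogen) in a conductor-like polarizable continuum model of acetonitrile, with each barrier counted from the reactant at its lowest located minimum, wherever nothing else is named; the geometries were optimised in that medium too. The calculation assigns this step a 24.3 kcal/mol barrier at ωB97M-V/def2-TZVP//B3LYP-D3(BJ)/ma-def2-SVP (with p functions on hydrogen) in a conductor-like polarizable continuum model of acetonitrile, in electronic energy, above the reactant at its lowest located minimum.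

Now bring in the vibrations at their zero point. Here the step carries a 21.6 kcal/mol barrier at ωB97M-V/def2-TZVP//B3LYP-D3(BJ)/ma-def2-SVP (with p functions on hydrogen) in a conductor-like polarizable continuum model of acetonitrile, in electronic energy with zero-point energy, above the reactant at its lowest located minimum.

What is the enthalpy of activation? It is the heat taken up at constant pressure on going from the reactant to the saddle point. For this step, you write down a 22.0 kcal/mol barrier at ωB97M-V/def2-TZVP//B3LYP-D3(BJ)/ma-def2-SVP (with p functions on hydrogen) in a conductor-like polarizable continuum model of acetonitrile, in enthalpy, above the reactant at its lowest located minimum.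

Next comes free energy, with every mode treated as harmonic, and there you have a 21.4 kcal/mol barrier at ωB97M-V/def2-TZVP//B3LYP-D3(BJ)/ma-def2-SVP (with p functions on hydrogen) in a conductor-like polarizable continuum model of acetonitrile, in free energy (harmonic, 1 atm), above the reactant at its lowest located minimum. What about the low modes? Treated after Grimme, they give a 21.4 kcal/mol barrier at ωB97M-V/def2-TZVP//B3LYP-D3(BJ)/ma-def2-SVP (with p functions on hydrogen) in a conductor-like polarizable continuum model of acetonitrile, in free energy (low modes after Grimme, 1 atm), above the reactant at its lowest located minimum. And the standard state? Switching it, you arrive at a 21.4 kcal/mol barrier at ωB97M-V/def2-TZVP//B3LYP-D3(BJ)/ma-def2-SVP (with p functions on hydrogen) in a conductor-like polarizable continuum model of acetonitrile, in free energy (low modes after Grimme, 1 M), above the reactant at its lowest located minimum.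

Where does the step lead? The path has a -31.9 kcal/mol reaction energy at B3LYP-D3(BJ)/ma-def2-SVP (with p functions on hydrogen) in a conductor-like polarizable continuum model of acetonitrile, in electronic energy, between the minima at the two ends of the path. It also has a -32.1 kcal/mol reaction energy at ωB97M-V/def2-TZVP//B3LYP-D3(BJ)/ma-def2-SVP (with p functions on hydrogen) in a conductor-like polarizable continuum model of acetonitrile, in electronic energy, between the minima at the two ends of the path.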